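On seeing the structures, the forecaster thought of a four-membered ring that opens to an open chain of four carbons with two double bonds. What can be read off the drawing alone? The reactant `C[C:7]1(O)[C:2](O)=[C:1](N)[C:9]1(C)O` holds the ring C7, C2, C1 and C9. C7 and C9 each bear a methyl group and a hydroxyl group, C2 bears a hydroxyl group, and C1 bears the amino group. In the product `C/[C:7](O)=[C:2](O)\[C:1](N)=[C:9](/C)O` the ring is gone. C7-C9 breaks. C2-C7 rises to a double bond, C2-C1 drops to a single bond, and C1-C9 rises to a double bond. The reacting atoms form a ring of four atoms at the saddle point.

What would have to be known to name a barrier from this alone? The forecaster reasoned that the groups on the two saturated ring carbons press on one another and that stretching the ring bond would ease this. It reasoned that the hydroxyl groups on these two carbons should stabilise the termini as the ring bond dissolves. The forecaster argued that the hydroxyl and amino groups on the other two ring carbons would extend the conjugation of the emerging chain. On all this it expected a barrier below that of an unsubstituted ring of the same kind.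

And how long should the breaking bond be at the saddle point? The forecaster expected a stretch in the usual region for ring openings of this type. It pictured the rotation of the two termini as partly complete there, so it guessed a central transition state.

Now to what the calculation gives, and the geometry comes before the energies. The saddle point shows C7-C9 at 2.20 Å at the transition state. A length says nothing by itself on how much bonding remains, and a second measure is needed: by bond order is meant the Wiberg bond order in the IAO basis, by charge the IAO charge, at B3LYP-D3(BJ)/def2-SVP on the data set's geometries. The calculation gives a C7-C9 bond order of 0.41 at the transition state. On the share of its change: C7-C9 stands at 57% of its change in bond order. What of the three other ring bonds? The calculation gives a C2-C7 bond order of 1.24, a C2-C1 bond order of 1.44 and a C1-C9 bond order of 1.22. What charge do the two termini carry? The calculation finds C7 with a charge of 0.13 e and C9 with a charge of 0.19 e.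

Before any energy can be weighed, its convention has to be fixed: energies are given in electronic energy at B3LYP-D3/TZVP in the gas phase, unless something else is named, and a barrier is counted from the reactant as the data set optimised it on its own. Bond orders and charges are ours, at B3LYP-D3(BJ)/def2-SVP on the geometries of the RGD1 data set; the energies are that set's own, at B3LYP-D3/TZVP; the set assigned the saddle point to this reaction with a trained classifier, and it reports no path followed from it at a DFT level. The data set lists this step in the opposite direction: the side told here as the reactant is the one that it lists as the product, and the barrier told here is counted from the data set's own energies of the saddle point and of that side.

How high is the climb? The calculation gives a barrier of 22.0 kcal/mol in electronic energy at B3LYP-D3/TZVP in the gas phase (above the reactant as the data set optimised it on its own). Where does the product stand? The calculation gives a reaction energy in electronic energy at B3LYP-D3/TZVP in the gas phase (between the molecules of the two sides, each as the data set optimised it on its own) that comes to -5.7 kcal/mol. And the way back? For ring closure the calculation gives a reverse barrier in electronic energy at B3LYP-D3/TZVP in the gas phase (above the product as the data set optimised it on its own) that comes to 27.7 kcal/mol.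

That leaves the three items to be checked one by one. On the breaking bond: the blind forecast of 2.12 Å for C7-C9 at the transition state was 0.08 Å too short, which counts as a hit. On the look of the saddle point: the blind forecast that the transition state would be central holds: the saddle point is central. On the barrier: the blind forecast of 26.0 kcal/mol for the barrier in electronic energy at B3LYP-D3/TZVP in the gas phase (above the reactant as the data set optimised it on its own) was 4.0 kcal/mol too high.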